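The bonds to be made and broken can be read off the drawn reaction: `CCC[C:7]([CH:1]=[CH2:8])=[CH2:3].N#C[C:5]#[C:9]C#N>>CCC[C:7]1=[CH:1][CH2:8][C:5](C#N)=[C:9](C#N)[CH2:3]1`. The step drawn here, read from left to right, is a Diels-Alder reaction with an alkyne as the dienophile.

Two bonds have to be made, C8-C5 and C3-C9, and no bond breaks outright. Four further bonds change their order. C8-C1 drops to a single bond, and C7-C3 drops to a single bond. C1-C7 rises to a double bond. C5-C9 drops from a triple bond to a double bond.

One molecule, `[CH2:8]=[CH:1][C:7](=[CH2:3])CCC`, is a diene with the four carbons C8, C1, C7 and C3 in a row. C8 and C3 are its two methylene ends, each carrying two hydrogens. C8 is bonded to C1, which carries one hydrogen. C3 is bonded to C7, which carries a straight propyl chain of three carbons. Its partner, `N#C[C:5]#[C:9]C#N`, has a carbon-carbon triple bond between C5 and C9. C5 carries one cyano group, C9 carries the other, and the molecule has no hydrogen at all. Neither molecule carries a formal charge as drawn, and every atom of both ends up in the product. The propyl chain and the two cyano groups stay as drawn through the step.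

At the saddle point, the reacting atoms form a ring of six atoms.

The product, `CCC[C:7]1=[CH:1][CH2:8][C:5](C#N)=[C:9](C#N)[CH2:3]1`, is new by one six-membered carbon ring. That ring holds C8 and C3 as methylene groups, a cyano group on each of C5 and C9, and the propyl chain on C7.

Both barriers are electronic energies in the gas phase, counted from the separated molecules, on geometries from B3LYP-D3(BJ)/def2-SVP. This step's barrier reads 8.7 kcal/mol at B3LYP-D3(BJ)/def2-SVP and 13.5 kcal/mol at ωB97M-V/def2-TZVP, a move by +4.8 kcal/mol. For that change the class's median is +5.5 kcal/mol over 78 steps computed alike; eight of ten lie between +3.9 kcal/mol and +7.8 kcal/mol; this step lies inside that span. For a next step of this class computed alike: add the class's median to the barrier at B3LYP-D3(BJ)/def2-SVP and allow for 2.3 kcal/mol: in eight of ten or more of these steps the sum lay that near the barrier at ωB97M-V/def2-TZVP. This step's own sum, 14.2 kcal/mol, misses its barrier at ωB97M-V/def2-TZVP by 0.7 kcal/mol: within the allowance; with nothing added the two barriers lie 4.8 kcal/mol apart; this step is itself among the 78 steps counted.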